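I start with the bonds to make and break in `C[C:4](O)=[O:9].C[CH2:6]/[CH:7]=[CH:1]\O>>C[C:4](O)([OH:9])[CH:1](O)/[CH:7]=[CH:6]\C`. C4-C1 forms. O9-H6 forms. C6-H6 breaks. C4-O9 drops to a single bond. C1-C7 drops to a single bond. C7-C6 rises to a double bond. Now the substituents. C4 carries a methyl group and a hydroxyl group. C1 carries a hydroxyl group. C6 carries a methyl group. I trace the reacting atoms around: C4, C1, C7, C6, H6, O9. At the saddle point they form a ring of six atoms.

I take that saddle point and the minima on both sides as optimised at B3LYP-D3(BJ)/def2-SVP. Every other level is a single point on those geometries. Questions now. How high is the barrier at the geometry's own level? What comes out at B3LYP/def2-SVP? What comes out at ωB97M-V/def2-TZVP? How large is each shift, and which way does it go?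

An energy is needed now, and the convention comes with it: the level is B3LYP-D3(BJ)/def2-SVP in the gas phase and the energies are given in electronic energy, unless something else is named; a barrier is counted from the separated molecules. For the geometry's own level, the calculation gives a barrier of 41.4 kcal/mol in electronic energy above the separated molecules at B3LYP-D3(BJ)/def2-SVP in the gas phase.

I keep the same basis set and take away the dispersion term. This single point shows a barrier of 49.7 kcal/mol in electronic energy above the separated molecules at B3LYP/def2-SVP//B3LYP-D3(BJ)/def2-SVP in the gas phase.

Next I change both the functional and the basis set. Here I get a barrier of 51.9 kcal/mol in electronic energy above the separated molecules at ωB97M-V/def2-TZVP//B3LYP-D3(BJ)/def2-SVP in the gas phase.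

Now the shifts, in the same order. At B3LYP-D3(BJ)/def2-SVP, in electronic energy, the D3(BJ) dispersion term lowers the barrier, counted from the separated molecules, by 8.3 kcal/mol. I commit to that and turn to the remaining level. Set against B3LYP-D3(BJ)/def2-SVP, ωB97M-V/def2-TZVP//B3LYP-D3(BJ)/def2-SVP raises the barrier, counted from the separated molecules, by 10.5 kcal/mol, both in electronic energy in the gas phase.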